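How high is the barrier when a fluoroaryl ring passes from boron to palladium? Here is the step on our board: `[Pd+:6](<-[P:2](C(C)C)(C(C)C)C(C)C)([c:1]1cc(ccc1[C@@H]1N=C(NC2=C1C(=O)CCC2)c1sccn1)F)<-[OH:5][B-:4]1([c:3]2ccc(cc2)F)OCCO1>>[Pd:6]([c:1]1cc(ccc1[C@@H]1N=C(c2sccn2)NC2=C1C(=O)CCC2)F)(<-[OH:5][B:4]1OCCO1)(<-[P:2](C(C)C)(C(C)C)C(C)C)[c:3]1ccc(F)cc1`

The change drawn is a transmetalation from a bound boronate. On Pd6 we read C1 of one fluoroaryl ring, with a fused bicyclic group beside it, then P2 and O5. The phosphine is triisopropylphosphine, bound through P2. On B4 we read O5, C3 of the second fluoroaryl ring and both oxygens of a five-membered glycol ring. The drawing leaves it out, but C3 bridges B4 and Pd6 from the start. C3 leaves B4 for Pd6. Both energies and geometries stem from a neural network potential, OrbMol v2.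

The forecaster, seeing only the drawing, took palladium for a cationic, almost square centre and boron for a four-coordinate boronate whose C3-B4 bond was already electron-rich and polarised towards the metal. The O5 bridge held the ring near, so it judged that little reorganisation was needed and that C3 would slide under Pd6 through a four-membered arrangement of palladium, oxygen, boron and carbon. It reasoned that charge attraction, unscreened in the gas phase, would make the transfer easy. Against that it set the phosphine, a strong donor that would sit opposite C3 and weaken the new bond, and the isopropyl groups crowding the site. It also counted the pi contact of the aryl ring at the start, which stabilised the reference minimum and added a little to the climb. It settled on a moderate barrier and a saddle point early to central, with the forming bond still stretched by the phosphine opposite and boron relaxing towards a neutral ester only after the transfer was committed.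

Now we open the calculation. Only this step of the coupling was computed, starting from the bound boronate. We begin with the energy. The zero is the first minimum, with gas-phase electronic energy. The calculation yields a climb of 12.7 kcal/mol to the saddle point. The barrier is that of one initial conformer. The guess for the barrier, 11.0 kcal/mol, lay 1.7 kcal/mol too low. The end minus the start is 0.0 kcal/mol, too little to call one the lower. The potential imitates ωB97M-V with def2-TZVPD.

Next we trace the four-membered ring of Pd6, O5, B4 and C3 on the board, edge by edge. At the saddle point the four atoms on Pd6 pair off, C3 across from P2 and O5 across from C1. The angle C1-Pd6-O5 reads 168° in the transition state, against 172° in the form it leaves and 170° in the form it reaches. In the form it leaves the angle C3-Pd6-O5 is 66°, at the saddle point 77°, in the form it reaches 86°. Pd6-C1 passes from 1.97 Å through 1.98 Å at the saddle point to 1.98 Å. We follow the incoming carbon first. Pd6-C3 is 2.48 Å in the form it leaves, 2.15 Å at the transition state and 2.05 Å in the form it reaches. On the forming bond at the transition state the forecaster offered 2.25 Å, which is 0.10 Å too long. Then we turn to the bond that C3 gives up. C3-B4 is 1.63 Å in the form it leaves and 1.95 Å at the saddle. For the breaking bond at the transition state the guess was 1.82 Å, 0.13 Å too short. Our last reading is the boron centre itself. The sum of the three oxygen-boron-oxygen angles at B4 goes from 324° in the form it leaves to 340° at the saddle and to 360° in the form it reaches.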